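`COc1ccc(/[CH:9]=[N+:3](/C)[O-:6])cc1.C[C:2]#[CH:4]`

Two new bonds have to be made, and they tie the two molecules into one: C9-C4 forms and O6-C2 forms. In the same step C9-N3 drops to a single bond and C4-C2 drops to a double bond. Nothing is cut apart as drawn: every atom of both starting molecules is still there in the product, `COc1ccc(/[CH:9]=[N+:3](/C)[O-:6])cc1.C[C:2]#[CH:4]>>COc1ccc([C@@H:9]2[N:3](C)[O:6][C:2](C)=[CH:4]2)cc1`.

The first molecule is `COc1ccc(/[CH:9]=[N+:3](/C)[O-:6])cc1`. Its reacting stretch is three atoms long, C9, N3 and O6, with a positive charge drawn on N3 and a negative charge on O6. C9 carries one hydrogen and a benzene ring, and that ring has a methoxy group at the position opposite C9. N3 carries a methyl group. O6 is bonded to N3 alone.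

The second molecule is `[CH:4]#[C:2]C`, propyne, a chain of three carbons with the triple bond at its end. C4 is the terminal carbon and carries one hydrogen. C2 is the inner carbon and carries the methyl group.

The product, `COc1ccc([C@H:9]2[CH:4]=[C:2](C)[O:6][N:3]2C)cc1`, holds one five-membered ring with a nitrogen and an oxygen side by side in it. Going round, the atoms run C9, N3, O6, C2, C4 and back to C9. The benzene ring with its methoxy group ends up on C9, which now has four different groups on it and is drawn with one configuration. The methyl group from the nitrogen stays on N3. The methyl group of propyne stays on C2, and C4 keeps its hydrogen. C2 and C4 hold the one double bond of the new ring. The formal charges on N3 and O6 are gone, and the product is neutral at every atom as drawn.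

As drawn, this reaction is a 1,3-dipolar cycloaddition of a nitrone to an alkyne; a card of that class is counted over 34 such reactions that we have computed ourselves, each with a path that joins its two ends; all of them are computed here along the path that bonds the substituted carbon of the alkyne to the oxygen end of the dipole, and vary in the group on the nitrone's carbon and in the group on the triple bond. Energies are electronic energies at ωB97M-V/def2-TZVP//B3LYP-D3(BJ)/def2-SVP in the gas phase; a barrier counts from the separated molecules. The card's barriers have a median of 10.7 kcal/mol; eight of ten lie between 8.3 kcal/mol and 14.9 kcal/mol. Tried on its own members, each left out in turn, the median of the others misses the calculated barrier by 1.8 kcal/mol on the mean; 65% of these estimates lie within two kcal/mol. Left out in its turn, this reaction is given 10.7 kcal/mol. Calculated, the barrier is 16.4 kcal/mol. Against the card's middle eight tenths this barrier lies over the span's upper end. The estimate came out 5.7 kcal/mol too low, a miss larger than the card's mean error of 1.8 kcal/mol. At the saddle point, C9-C4 measures 2.05 Å to 2.23 Å in eight of ten of the card's reactions, 2.17 Å by the card's estimate and 2.17 Å in the calculation; O6-C2 measures 2.03 Å to 2.27 Å in eight of ten of the card's reactions, 2.11 Å by the card's estimate and 2.11 Å in the calculation. The saddle point is early, judged by how far the bond changes have come.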